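Student: What does this selenium compound turn into, and which bonds change on the way?

Tutor: Look at the groups on the reacting atoms in `C[C@@H:6]([CH3:4])[Se@@:3](c1ccc(F)cc1)=[O:8]>>C[CH:6]=[CH2:4].Fc1ccc([Se:3][OH:8])cc1`. Se3 carries O8, drawn with a double bond, and a fluorophenyl ring with its fluorine para to the selenium. The third partner of Se3 is C6, a carbon that also bears one hydrogen, a methyl group and C4. C4 is itself a methyl carbon, and H4 is one of its three hydrogens. As drawn, from left to right, this step is a selenoxide syn elimination.

The left side is one molecule, and the right side holds two. One of these is propene, `[CH2:4]=[CH:6]C`, with C4 as its methylene end and C6 as the carbon that bears the methyl group. The other is the selenenic acid `[OH:8][Se:3]c1ccc(F)cc1`, in which Se3 bears the fluorophenyl ring and a hydroxyl group made of O8 and the former H4. H4 passes from C4 to O8, and H4-O8 is the new bond on the product side. The C4-H4 bond breaks, and C6-Se3 breaks as well. C4-C6 rises to a double bond. The selenium-oxygen bond is drawn double on the left and single on the right.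

A reaction energy is the difference between the separate, relaxed molecules of the two sides; all energies are electronic energies in the gas phase; the geometries come from B3LYP-D3(BJ)/def2-SVP and stay the same at both levels. This step's reaction energy reads 3.9 kcal/mol at M06-2X/def2-TZVP and 4.8 kcal/mol at ωB97M-V/def2-TZVP; that is a shift of +0.9 kcal/mol. For this class (99 counted steps), the median shift is +1.0 kcal/mol, with eight of ten between +0.6 kcal/mol and +1.4 kcal/mol; this step is among those counted and lies inside that span. As to a further step of the class, add 1.0 kcal/mol to its reaction energy at M06-2X/def2-TZVP to estimate the one at ωB97M-V/def2-TZVP, with a margin of 0.4 kcal/mol (how far the span above reaches from its median); the margin tells how well the one level can stand in for the other in this class, not how accurate either is. Applied to this step, the rule turns 3.9 kcal/mol into 4.9 kcal/mol (plus 1.0 kcal/mol); the value computed at ωB97M-V/def2-TZVP is 4.8 kcal/mol; the difference, 0.1 kcal/mol, is inside the margin.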